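`CC(C)[C:10](=[O:5])[CH:9]=[C:3]=[O:6].CO[C:1]#[CH:4]`

The question is which bonds change between which atoms in this step, and what its computed barrier comes to. On the drawn structures an isopropyl group sits on C10, next to O5, a hydrogen on C9, a methoxy group on C1 and a hydrogen on C4: `CC(C)[C:10](=[O:5])[CH:9]=[C:3]=[O:6].CO[C:1]#[CH:4]>>CO[c:1]1[c:3](=[O:6])[cH:9][c:10](C(C)C)[o:5][cH:4]1`. The step drawn here, read from left to right, is a [4+2] cycloaddition of an alpha-oxoketene with an alkyne to a 4H-pyran-4-one. The alpha-oxoketene `CC(C)[C:10](=[O:5])[CH:9]=[C:3]=[O:6]` links its ketone carbon C10 and its ketene carbon C3 through the single carbon C9, which gives the four-atom chain O5, C10, C9, C3. The alkyne `[CH:4]#[C:1]OC` is a terminal one, with C4 as its open end. O5-C4 forms and C3-C1 forms: these two new bonds tie the ends of the chain to the ends of the alkyne. Within the chain, O5-C10 drops to a single bond, C10-C9 rises to a double bond and C9-C3 drops to a single bond. C4-C1 is triple in the alkyne and double in the product. The product `CO[c:1]1[cH:4][o:5][c:10](C(C)C)[cH:9][c:3]1=[O:6]` has a six-membered ring of these atoms, and O6 stands on C3 as its carbonyl oxygen. The level is B3LYP-D3(BJ)/def2-SVP throughout, and the kind of energy is electronic; every structure stays as optimised in the gas phase; a solvent model changes the energy alone; as its zero a barrier has the separated molecules. This step's barrier stands at 18.0 kcal/mol in the gas phase and at 19.6 kcal/mol in a conductor-like polarizable continuum model of toluene; the shift with the change of medium is +1.6 kcal/mol. Taking the 277 counted steps of the class together, the median shift of the barrier is +1.4 kcal/mol; eight of ten lie between +0.8 kcal/mol and +1.8 kcal/mol; this step is one of the counted; it lies within that span. With a further step of the class in view, the class's rule gives that step's barrier in the conductor-like model of toluene as the one in the gas phase plus 1.4 kcal/mol, in most cases within 0.6 kcal/mol, the span's greatest distance from the median; the margin takes up the spread of the shift: how near a continuum model comes to a real solvent is another matter. Carried out on this step, the rule gives 18.0 kcal/mol plus 1.4 kcal/mol, that is 19.4 kcal/mol; the barrier computed in the conductor-like model of toluene is 19.6 kcal/mol, so that 0.2 kcal/mol lies between the two, inside the margin; with nothing added the gap would be 1.6 kcal/mol.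

How often such an estimate holds was counted on some computed cases of the class; for further cases it may hold less often.

On the same geometries the more reliable ωB97M-V/def2-TZVP gives this step a gas-phase barrier of 25.7 kcal/mol.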